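Bonds to make and break, by atom label, in this one: `CC[N+:1](=[CH2:2])[O-:8].NC(=O)[CH:6]=[CH2:3]>>CC[N:1]1[CH2:2][CH2:3][C@H:6](C(N)=O)[O:8]1`. The step drawn here, read from left to right, is a 1,3-dipolar cycloaddition of a nitrone to an alkene. Left side first. The nitrone has an ethyl group on N1, which carries a formal plus charge and is double-bonded to the methylene carbon C2; O8 is bonded to N1 and carries a formal minus charge. The alkene partner is acrylamide: C3 is its methylene end, double-bonded to C6, and C6 bears one hydrogen and the carbamoyl group. Two bonds form. C2-C3 joins the methylene end of the nitrone to the methylene end of the alkene, and O8-C6 joins the nitrone oxygen to the carbon that holds the carbamoyl group. No bond breaks outright: C2-N1 drops to a single bond, and C3-C6 drops to a single bond. The product is one molecule, a saturated ring of five atoms running N1, C2, C3, C6, O8 and back to N1. N1 keeps its ethyl group and has no formal charge, and O8 has none either. C2 and C3 are both methylene carbons. C6 is a stereocentre in the product, with hydrogen, the carbamoyl group, C3 and O8 around it, drawn as one configuration. The comparison is of electronic energies in the gas phase; by reaction energy is meant the difference between the separate, relaxed molecules of the two sides; one set of geometries, optimised at B3LYP-D3(BJ)/def2-SVP, serves both levels. At M06-2X/def2-TZVP this step's reaction energy is -36.2 kcal/mol; at ωB97M-V/def2-TZVP it is -37.3 kcal/mol: a shift of -1.1 kcal/mol. Within the class, over 482 counted steps, the shift has a median of -1.6 kcal/mol, eight of ten from -2.5 kcal/mol to -0.8 kcal/mol; this step is among those counted and lies inside that span. On a further step of the class, the class's rule gives that step's reaction energy at ωB97M-V/def2-TZVP as the one at M06-2X/def2-TZVP less 1.6 kcal/mol, give or take 0.9 kcal/mol, that span's farthest reach from its median; the margin is on the shift between the two levels alone, not on how accurate either level is. For this step the rule yields -36.2 kcal/mol less 1.6 kcal/mol, that is -37.8 kcal/mol, against -37.3 kcal/mol at ωB97M-V/def2-TZVP, a gap of 0.5 kcal/mol, inside the margin.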